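`C[C:9]1=[N+:1]([O-:3])CCC1.COC(=O)C[C:5]#[CH:4]`

One group is all that changes between our two reactions: the substituent on C5 of the terminal alkyne. Let us put both on the board. For the (methoxycarbonyl)methyl member we draw `C[C:9]1=[N+:1]([O-:3])CCC1.COC(=O)C[C:5]#[CH:4]>>COC(=O)C[C:5]1=[CH:4][O:3][N:1]2CCC[C@@:9]21C`, and for the 1,3-dioxolan-2-yl member we draw `C[C:9]1=[N+:1]([O-:3])CCC1.C1COC([C:5]#[CH:4])O1>>C[C@@:9]12CCC[N:1]1[O:3][CH:4]=[C:5]2C1OCCO1`. The other partner, `CC1=[N+]([O-])CCC1`, is common to both.

Let us read the drawings slowly. C9 carries a methyl group and is double-bonded to N1, and N1 carries O3. That ring holds five atoms. At the other partner, C4 bears a hydrogen and C5 bears the group we have varied. In one member a methylene stands between C5 and the ester group. In the other, C5 is bonded directly to a ring carbon that carries two oxygens.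

Two bonds form, C9-C5 and O3-C4. C9-N1 drops to a single bond, and C5-C4 goes from triple in the drawing to double. At the transition state the reacting atoms form a ring of five atoms. So the change sits right on an atom that gains a bond, and not on a spectator further off.

That leaves us with some open questions. What does the swap do to the barrier? How far has each new bond come at each saddle point? What charge sits on C5? And where does each step end?

We take the barrier to begin with, and for that we fix our terms. The setting, unless another is named: electronic energy, ωB97M-V/def2-TZVP//B3LYP-D3(BJ)/def2-SVP, the gas phase, with a barrier measured from the complex of the two partners. From the (methoxycarbonyl)methyl member to the 1,3-dioxolan-2-yl member the barrier in electronic energy above the complex of the two partners at ωB97M-V/def2-TZVP//B3LYP-D3(BJ)/def2-SVP in the gas phase goes down by 4.4 kcal/mol, from 23.8 kcal/mol to 19.4 kcal/mol.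

Now we turn to the two transition states, and here too we fix our terms. By bond order is meant the Wiberg bond order in the IAO basis, by charge the IAO charge, at B3LYP-D3(BJ)/def2-SVP. Where along the path do the two saddle points lie? The transition state is early in both members.

The varied group touches C9-C5 directly, so that bond is the one to ask about, with O3-C4 beside it at the far end of the alkyne. At the transition state of the (methoxycarbonyl)methyl member, O3-C4 and C9-C5 are about equally far along. At the transition state of the 1,3-dioxolan-2-yl member, O3-C4 and C9-C5 are about equally far along.

Next we set the two members side by side, atom by atom. The two members are about the same in the share of its change in bond order that C9-C5 has made, the share of its change in bond order that O3-C4 has made, the charge on C9, the charge on O3 and the charge on C4, all at the transition state.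

One reacting atom is still open, and it is the carrier of the group itself. The charge on C5 at the transition state of the (methoxycarbonyl)methyl member, -0.13 e, is more positive than that at the transition state of the 1,3-dioxolan-2-yl member, -0.16 e.

Now we go to the far end of the path, to the two products on the board. The reaction energy in electronic energy between the minima at the two ends of the path at ωB97M-V/def2-TZVP//B3LYP-D3(BJ)/def2-SVP in the gas phase for the (methoxycarbonyl)methyl member, -38.5 kcal/mol, is higher than that for the 1,3-dioxolan-2-yl member, -42.0 kcal/mol.

One pair of barriers remains for us to lay beside the first pair, taken from the calculation that supplies the optimised structures. That calculation shows a barrier of 21.2 kcal/mol in electronic energy above the complex of the two partners at B3LYP-D3(BJ)/def2-SVP in the gas phase for the (methoxycarbonyl)methyl member. Next to it we write a barrier of 16.3 kcal/mol in electronic energy above the complex of the two partners at B3LYP-D3(BJ)/def2-SVP in the gas phase for the 1,3-dioxolan-2-yl member.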